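The bonds to be made in `CC(C)C[C:7]([C:2](C)=[O:8])=[C:4]=[O:3].C[C:10]#[CH:9]>>CC(C)C[c:7]1[c:2](C)[o:8][cH:9][c:10](C)[c:4]1=[O:3]` are O8-C9 and C4-C10; every other bond that changes stays between the same two atoms, with a new order. As drawn, from left to right, this step is a [4+2] cycloaddition of an alpha-oxoketene with an alkyne to a 4H-pyran-4-one.

The ketene partner, `CC(C)C[C:7]([C:2](C)=[O:8])=[C:4]=[O:3]`, is built around C7. This carbon bears an isobutyl group and an acetyl group, and it has a double bond to C4. Within the acetyl group, C2 bears a methyl group and has a double bond to O8. C4 is the central carbon of the ketene: it has double bonds to C7 and to O3, and it carries no other substituent. The atoms O8, C2, C7 and C4 make up a chain of four, with O8 and C4 at its ends.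

The alkyne, `C[C:10]#[CH:9]`, is propyne. C9 is its terminal carbon and bears a hydrogen, while C10 bears a methyl group. The two ends of the chain are bridged by these two carbons: O8 bonds to the hydrogen-bearing C9, and C4 bonds to the methyl-bearing C10.

Within the chain, O8-C2 drops to a single bond, C2-C7 rises to a double bond and C7-C4 drops to a single bond. C9-C10, a triple bond in the alkyne, is a double bond in the product.

New in `C[c:2]1[o:8][cH:9][c:10](C)[c:4](=[O:3])[c:7]1CC(C)C` is a six-membered ring that holds O8 as its ring oxygen. O8 now bears two carbons, C2 and C9, and C4 now bears C7, C10 and the carbonyl oxygen O3.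

On geometries from B3LYP-D3(BJ)/def2-SVP throughout: electronic energies in the gas phase, with barriers from the separated molecules. +6.7 kcal/mol: by so much this step's barrier moves from B3LYP-D3(BJ)/def2-SVP, 20.0 kcal/mol, to ωB97M-V/def2-TZVP, 26.7 kcal/mol. For that change the class's median is +7.4 kcal/mol over 127 steps computed alike; eight of ten lie between +6.1 kcal/mol and +8.2 kcal/mol; this step lies inside that span. What to allow for on a next step of this class computed alike: 1.3 kcal/mol around the barrier at B3LYP-D3(BJ)/def2-SVP with the class's median added, as in eight of ten or more of these steps. For this step too the sum came within the allowance: 27.4 kcal/mol, 0.7 kcal/mol from its barrier at ωB97M-V/def2-TZVP; with nothing added the two barriers lie 6.7 kcal/mol apart; this step is one of the 127 steps counted.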